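The groups on and next to the reacting atoms can be read straight off the reaction as drawn: `COC(=O)[CH:5]=[N+:2]=[N-:8].CCN(C)[C:4]#[N:7]>>CCN(C)[C:4]1=[N:7][N:8]=[N:2][C@@H:5]1C(=O)OC`. The step drawn here, read from left to right, is a 1,3-dipolar cycloaddition of a diazo compound to a nitrile. The diazo compound is methyl diazoacetate. Its carbon C5 carries one hydrogen and the methyl ester group, whose carbonyl carbon is bonded directly to C5. C5 is doubly bonded to N2, which bears the formal positive charge, and N2 is doubly bonded to the terminal N8, which bears the formal negative charge. The nitrile partner has a cyano group, with C4 triply bonded to N7. On C4 sits an amino nitrogen, and this nitrogen carries one ethyl and one methyl group. N7 is terminal and carries no substituent. Each of the two carbons to be joined thus bears one group: the ester group on one, the amino nitrogen on the other. Neither group has a bond among those that change.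

Two bonds form, and each joins an end of the diazo chain to an end of the cyano group. C5-C4 is the new carbon-carbon bond, and N8-N7 is the new nitrogen-nitrogen bond. The C5-N2 bond drops to a single bond. The C4-N7 bond, triple in the nitrile, is drawn as a double bond in the product. N2-N8 is drawn as a double bond on both sides of the arrow.

What is new in the product is a ring closed through C4, N7, N8, N2 and C5, and no atom of it bears a formal charge. C5 now bears its hydrogen, the ester group, N2 and C4, and it is drawn as a stereocentre.

On geometries from B3LYP-D3(BJ)/def2-SVP throughout: electronic energies in the gas phase, with barriers from the separated molecules. This step's barrier reads 27.4 kcal/mol at M06-2X/def2-TZVP and 24.6 kcal/mol at ωB97M-V/def2-TZVP, a move by -2.8 kcal/mol. For that change the class's median is -1.9 kcal/mol over 51 steps computed alike; eight of ten lie between -2.8 kcal/mol and -1.0 kcal/mol; this step lies at the lower edge of that span. What to allow for on a next step of this class computed alike: 0.9 kcal/mol around the barrier at M06-2X/def2-TZVP with the class's median added, as in eight of ten or more of these steps. For this step too the sum came within the allowance: 25.5 kcal/mol, 0.9 kcal/mol from its barrier at ωB97M-V/def2-TZVP; without the median added the miss is 2.8 kcal/mol; this step is one of the 51 steps counted.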